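The path starts at the reactant end, before any bond has started to change. The step as drawn is `C[O:4][C:2][CH2:3]c1ccco1>>C[O:4]/[CH:2]=[CH:3]/c1ccco1`. As drawn, from left to right, this step is a 1,2-shift of hydrogen in a singlet carbene. In the reactant `C[O:4][C:2][CH2:3]c1ccco1`, the carbene carbon is C2. It carries two bonds and no hydrogen: one to O4 and one to C3. O4 is the oxygen of a methoxy group, joined on its other side to a methyl carbon, so the carbene carbon bears that methoxy group directly. C3, the neighbouring carbon, is a methylene carbon with two hydrogens, H3 and one unnamed hydrogen. Its fourth bond runs to a furan ring, a five-membered ring of four carbons and one oxygen, and the point of attachment is the ring carbon next to the ring oxygen. The reacting atoms are thus C2, C3 and H3: the methoxy group stands on the atom that receives the hydrogen, and the furan ring stands on the atom that gives it up. One bond forms in this step and one breaks. H3-C2 forms, and H3-C3 breaks. The carbon skeleton stays as it is: C2 and C3 remain joined, and C3-C2 rises to a double bond. O4 remains on C2 and the furan ring remains on C3, and the two ring double bonds are drawn in the same places on both sides of the arrow. The methyl group likewise takes no part in the drawn change. The product `C[O:4]/[CH:2]=[CH:3]/c1ccco1` is an enol ether. C2 now has three neighbours, O4, C3 and the former H3, and the carbene centre has become an alkene carbon with one hydrogen. C3 also has three neighbours: C2, the furan ring and the hydrogen that it keeps. Each end of the new double bond therefore carries one hydrogen and one substituent, the methoxy group on C2 and the furan ring on C3, and the structure is drawn with these two groups on opposite sides of the double bond. Reactant and product are isomers, and neither carries a formal charge. Counted from the minimum at the reactant end of the path, the energies are electronic, at B3LYP-D3(BJ)/def2-SVP in the gas phase; how far a bond has come is measured by the share made of its change in Wiberg bond order from end to end of the path. 18.7 kcal/mol up to the saddle point, -55.4 kcal/mol from end to end of the path. At the saddle point H3-C2 measures 1.32 Å (bond order 0.44) and H3-C3 measures 1.33 Å (bond order 0.45). The 74 steps of its class, computed alike, have a median of 48% for how far the two forming and breaking bonds have come at the saddle point, and eight of ten lie between 38% and 52%; here it is 48% on the mean: this step lies inside that span. Of these steps the half with a reaction energy of -53.6 kcal/mol or under has its saddle points at a median of 44%, the other half at 51%: in this class the bonds have come less far at the saddle points of the more downhill steps; this step is of the more downhill half. Beside two other classes computed alike, from the most downhill on, each with its median reaction energy and the median of how far the bonds have come at its saddle points: this step's class, 74 steps: -53.6 kcal/mol, 48%; a [2+2] cycloaddition of a ketene with an alkene to a cyclobutanone, 53 steps: -28.4 kcal/mol, 41%; a Chugaev elimination, 61 steps: +3.3 kcal/mol, 45%. Eight of ten or more of the steps of this step's class keep within 10 points of its median; allow for as much on a next step of the class; less far the more downhill that next step is.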